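`c1c(cc(F)[c:8]([NH:7][C:4]([c:2]2[c:1](C)cc[o:9]2)=[O:5])[c:6]1F)N1C(c2ccccc2C1=O)=O`

We start at C4-N7, the bond between the carbonyl carbon and the amide nitrogen of this molecule: `c1c(cc(F)[c:8]([NH:7][C:4]([c:2]2[c:1](C)cc[o:9]2)=[O:5])[c:6]1F)N1C(c2ccccc2C1=O)=O`.

What happens here is a rotation about the bond from carbon to nitrogen of an N-aryl amide.

On the board, C4 holds O5 and reaches C2 of a furan ring, where C2 sits beside the ring oxygen O9 and beside C1, which carries a methyl group. Across the axis, N7 holds H7 and C8, and C8 belongs to a benzene ring with a fluorine on each neighbouring carbon and a phthalimide nitrogen on the carbon opposite. Start and end share this drawing, and only the turn about the axis separates them.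

Behind both energies and geometries stands OrbMol v2, a neural network potential.

The forecaster saw a note on the starting form, the drawing and the kind of step, and no number. It reasoned that C4-N7 was a partial double bond, because the lone pair on N7 fed into the carbonyl, and that turning would break this overlap, leaving a pyramidal N7, a perpendicular amide plane and an axis stretched almost to a single bond at the saddle point. It judged the start the less favoured form, with H7 beside O5 and the aryl ring on C8 pushed against the methylfuran side. At the end, it thought, C8 would lie beside O5 in the usual extended amide, H7 would gain a weak contact with O9 and perhaps feel the fluorines, and the relieved crowding would put the end clearly below the start, by more than in a simple amide. It took the barrier to be modest, because the electron-poor aryl ring held the nitrogen lone pair back from the carbonyl, the furan also donated into that carbonyl, and the climb began from a strained form.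

Now the calculation. Numbers mean gas-phase electronic energy, measured from the starting minimum.

We write down a barrier of 10.1 kcal/mol.

The path started from one initial conformer.

Beside it on the board goes 13.3 kcal/mol for the reverse step. On the barrier the forecaster named 13.0 kcal/mol, which is 2.9 kcal/mol too high. Counted from the start, the final form is 3.2 kcal/mol lower. On end minus start the forecaster offered -6.0 kcal/mol, which is 2.8 kcal/mol too low.

OrbMol v2 mimics ωB97M-V/def2-TZVPD.

Which way do the atoms on nitrogen travel? H7 and C8 trade places: H7 is on the side of O5 at the start, C8 at the end. The torsion O5-C4-N7-H7 runs from about 10° at the start to 61° at the transition state and to about 165° at the end. At the transition state the torsion angle O5-C4-N7-C8 comes to -66°; it is about -165° at the start and about 5° at the end. At the transition state H7 and C8 straddle the carbonyl plane and lean toward O5.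

What does the axis do? At the saddle point C4-N7 is 1.45 Å; it is 1.38 Å at the start and 1.38 Å at the end. The forecast of 1.44 Å for the axis at the saddle point was 0.01 Å too short. At the transition state C4-C2 is 1.45 Å; it is 1.47 Å at the start and 1.47 Å at the end.

What does the nitrogen do? The angle sum at N7 goes from 360° at the start to about 340° at the transition state and to 358° at the end.

Now the neighbouring bonds. A turn about N7-C8 comes with the motion. The tilt about N7-C8, counted from flat, is about 50° at the start, about 40° at the saddle point and about 60° at the end. The tilt about C2-C4, counted from flat, moves from about 15° through about 0° at the transition state to about 0°.

What becomes of the contact the forecaster drew? The distance H7···O9 goes from 3.8 Å at the start to 3.4 Å in the transition structure and to 2.2 Å at the end.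

Just one of the two ways over the top was computed.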